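Read off `CC(C)[CH:9]=[C:6]=O.O=[C:1]=[CH:8]Br>>CC(C)[C@H:9]1[C:6](=O)[C@H:8](Br)[C:1]1=O`, the bonds to make are C9-C1 and C6-C8, while C9-C6 drops to a single bond and C8-C1 drops to a single bond. As drawn, from left to right, this step is a [2+2] cycloaddition of two ketenes to a cyclobutane-1,3-dione. The left-hand molecule is a ketene: C6 is its central carbon, double-bonded to oxygen and to C9, and C9 carries one hydrogen and an isopropyl group. The right-hand molecule is also a ketene: C1 is its central carbon, double-bonded to oxygen and to C8, and C8 carries one hydrogen and a bromine atom. Each new bond links the central carbon of one ketene to the substituted end of the other. The product is a four-membered ring of C9, C6, C8 and C1, with C6 and C1 as its two carbonyl carbons. C9 keeps its isopropyl group and its hydrogen as a ring member, C8 its bromine atom and its hydrogen, and each of these two ring carbons is drawn as a stereocentre. Every structure stays as optimised in the gas phase; a solvent model changes the energy alone; all barriers rest on electronic energies from B3LYP-D3(BJ)/def2-SVP; a barrier is counted from the separated molecules. This step's barrier is 7.1 kcal/mol in the gas phase and 2.7 kcal/mol in a conductor-like polarizable continuum model of toluene: a change of -4.4 kcal/mol. Looking at all 51 counted steps of this class, the median shift of the barrier is -2.5 kcal/mol; eight of ten lie between -3.5 kcal/mol and -1.7 kcal/mol; this step is not one of the counted; it lies below that span. When a further step of the class is taken up, the barrier in the conductor-like model of toluene is estimated as the one in the gas phase less 2.5 kcal/mol, plus or minus 1.0 kcal/mol (so far does the span reach from its median); the margin speaks of the shift alone and leaves open whether the continuum model is right. Taking this step as the case, 7.1 kcal/mol less 2.5 kcal/mol is 4.6 kcal/mol, beside 2.7 kcal/mol computed in the conductor-like model of toluene; the gap, 1.9 kcal/mol, lies outside the margin; without the 2.5 kcal/mol of the rule the gap is 4.4 kcal/mol.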